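Student: Can you walk me through this reaction, from the two starting molecules to the ring: `[N-:8]=[N+:6]=[O:3].CC(=O)OC[C:9]#[C:2]C>>CC(=O)OC[c:9]1[n:8][n:6][o:3][c:2]1C`?

Tutor: Gladly, and we start with the bonds. Two bonds have to be made, O3-C2 and N8-C9. No bond is drawn as breaking outright. C2-C9 is a triple bond in `CC#CCOC(C)=O` and a ring bond in `CC(=O)OC[c:9]1[n:8][n:6][o:3][c:2]1C`. O3-N6 and N6-N8 are both drawn double in `[N-]=[N+]=O` and stand in the ring of `CC(=O)OCc1nnoc1C`.

Now read the structures atom by atom. In nitrous oxide the chain runs N8, N6, O3, with N6 in the middle. N8 carries the formal negative charge and N6 the formal positive charge. In the alkyne, C9 carries a methylene group bearing the ester group, and C2 carries a methyl group. O3 is joined to C2 in the drawn product and N8 to C9, so the chain and the triple bond close up into a ring. Read round that ring: C2, O3, N6, N8, C9, and back to C2. The ring drawn in `CC(=O)OCc1nnoc1C` has five atoms. Nitrous oxide brings three atoms to that ring and the alkyne brings two. The ester side chain and the methyl group stand on the same carbons on both sides of the arrow.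

As drawn, from left to right, this step is a 1,3-dipolar cycloaddition of nitrous oxide to an alkyne.

Now we can walk the path with numbers in hand. For the numbers that come next, energies are given in electronic energy at B3LYP-D3(BJ)/def2-SVP in the gas phase and a barrier is counted from the complex of the two partners, unless something else is named. Likewise, by bond order is meant the Wiberg bond order in the IAO basis, by charge the IAO charge.

Look at the distances O3-C2 and N8-C9 at a point on the climb. Once 25% of the stretch of the path in which the bonds change lies behind, the electronic energy at B3LYP-D3(BJ)/def2-SVP in the gas phase has come to 28.1 kcal/mol above the complex of the two partners; O3-C2 measures 2.23 Å (bond order 0.20), N8-C9 measures 2.11 Å (0.28).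

Where does the transition state lie? The transition state is reached at 32% of the stretch of the path in which the bonds change.

How high does it stand? The calculation puts the climb at a 28.7 kcal/mol barrier in electronic energy above the complex of the two partners at B3LYP-D3(BJ)/def2-SVP in the gas phase, beside a 32.3 kcal/mol barrier in electronic energy above the complex of the two partners at ωB97M-V/def2-TZVP//B3LYP-D3(BJ)/def2-SVP in the gas phase.

And how far have the bonds come at that saddle point? Judged by how far the bond changes have come at the transition state, 26% on average (under 40% early, over 60% late), the transition state is early; the per cent of the stretch says where it lies on the way, which is another measure. The path runs in one stage.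

Now turn again to O3-C2 and N8-C9. Once 51% of the stretch of the path in which the bonds change lies behind, the electronic energy at B3LYP-D3(BJ)/def2-SVP in the gas phase has come to 22.6 kcal/mol above the complex of the two partners; O3-C2 measures 1.99 Å (bond order 0.48), N8-C9 measures 1.81 Å (0.67).

The path goes on beyond the point at 51% of that stretch: the energy there is still 62.0 kcal/mol above the minimum at the product end of the path. For the whole step, the calculation gives a -39.4 kcal/mol reaction energy in electronic energy between the minima at the two ends of the path at B3LYP-D3(BJ)/def2-SVP in the gas phase.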